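`CC[O:7][C@@:3]1(COC(C)(C)C)[N:2]=[N:6]1>>CC[O:7][C:3]COC(C)(C)C.[N:2]#[N:6]`

`CC[O:7][C@:3]1(CC(C)C)[N:2]=[N:6]1>>CC[O:7][C:3]CC(C)C.[N:2]#[N:6]`

Read from left to right, both reactions drawn here are of one class: each is a loss of dinitrogen from a diazirine to a carbene.

The tert-butoxy member and the isopropyl member share one reacting core. Each reactant is a diazirine, a three-membered ring of one carbon and two nitrogen atoms, with a double bond drawn between the two nitrogens. The ring carbon, C3, is bonded to N2 and to N6, and it carries two substituents outside the ring: an ethoxy group, attached through O7, and a methylene carbon. In both reactions C3-N2 breaks and C3-N6 breaks, and no bond is drawn as forming. N2 and N6, bonded to each other on both sides of the arrow, leave as dinitrogen, drawn with a triple bond. The other product is the carbene, in which C3 retains its bonds to O7 and to the methylene carbon. The one group that differs stands on that methylene carbon: a tert-butoxy group, attached through its oxygen, in the tert-butoxy member, and an isopropyl group, attached through its central carbon, in the isopropyl member. The group lies outside the ring, on the atom next to C3, and none of its own atoms gains or loses a bond.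

One set of geometries, from B3LYP-D3(BJ)/def2-SVP, serves both levels; the two barriers have one kind of zero: the reactant at its lowest located minimum; the numbers compared are electronic energies in the gas phase; gaps of 1.0 kcal/mol or less are left uncalled.

At B3LYP-D3(BJ)/def2-SVP the barrier is 25.6 kcal/mol for the tert-butoxy member and 27.3 kcal/mol for the isopropyl member; between the two lies a gap of 1.7 kcal/mol, the tert-butoxy member being the lower.

The tert-butoxy member comes to a barrier of 27.2 kcal/mol at ωB97M-V/def2-TZVP, the isopropyl member to one of 28.5 kcal/mol; the gap is 1.3 kcal/mol, and the lower barrier is the tert-butoxy member's.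

With the change of level the tert-butoxy member's barrier moves by +1.6 kcal/mol and the isopropyl member's by +1.2 kcal/mol; taken as the isopropyl member's barrier less the tert-butoxy member's, the gap is +1.7 kcal/mol at B3LYP-D3(BJ)/def2-SVP and +1.3 kcal/mol at ωB97M-V/def2-TZVP, a move of 0.4 kcal/mol.

Taking the counted pairs of the class together, 102 pairs of 78 reactions, by size, the median move is 0.6 kcal/mol for a barrier and 0.6 kcal/mol for a gap, and eight gaps of ten move by 1.2 kcal/mol or less; where the gap is called at B3LYP-D3(BJ)/def2-SVP, in 60 pairs, the order holds at ωB97M-V/def2-TZVP in 58, turns in none and is too close to call in 2; the count holds this pair too.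

As for a further pair of this class, carry the gap over from B3LYP-D3(BJ)/def2-SVP to ωB97M-V/def2-TZVP unchanged and allow 1.2 kcal/mol, which covers eight cases of ten; the barriers themselves move no further in this class: 0.6 kcal/mol in the median against 0.6 kcal/mol; these numbers leave aside how near either level comes to the truth.

With 0.4 kcal/mol, the move of this pair's gap lies within the 1.2 kcal/mol that eight of ten keep; the order of the two holds, with the tert-butoxy member the lower at B3LYP-D3(BJ)/def2-SVP as at ωB97M-V/def2-TZVP.

How often such an estimate holds was counted on some computed cases of the class; for further cases it may hold less often.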